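`C[C:2](=[S:5])[O:6][c:1]1ccc(Cl)cc1`

Oxygen and sulfur both sit on the carbon C2 in the starting material of `C[C:2](=[S:5])[O:6][c:1]1ccc(Cl)cc1>>C[C:2]([S:5][c:1]1ccc(Cl)cc1)=[O:6]`. As drawn, from left to right, this step is a 1,3 shift of an aryl group from oxygen to sulfur in O-aryl thiono compounds. Looking at the drawing as a synthetic chemist, I start with the reacting ring carbon: C1 bears O6, both ring positions next to C1 carry hydrogen, and a chlorine stands para to C1 on the six-membered ring. O6 is singly bonded to C1 and to C2, so it links the ring to the thiocarbonyl carbon. C2 also carries a methyl group and has a double bond to S5, its only partner. In the product, a thioester, C1-S5 is the new bond, and C1-O6 breaks. O6-C2 rises to a double bond, which makes O6 a carbonyl oxygen with C2 as its sole partner. C2-S5 drops to a single bond, and S5 now bridges C2 and the ring. On geometries from B3LYP-D3(BJ)/def2-SVP throughout: electronic energies in the gas phase, with barriers from the reactant at its lowest located minimum. Between M06-2X/def2-TZVP and ωB97M-V/def2-TZVP this step's barrier moves by -2.7 kcal/mol: from 46.7 kcal/mol to 44.0 kcal/mol. Eight of ten of the 253 steps of its class computed alike show a move between -2.8 kcal/mol and -2.4 kcal/mol, with a median of -2.6 kcal/mol: this step lies inside that span. What carries over to a next step computed alike is the barrier at M06-2X/def2-TZVP plus the class's median, with an allowance of 0.2 kcal/mol, as an estimate of the barrier at ωB97M-V/def2-TZVP: in eight of ten cases or more a counted step stayed within the allowance. This step's own two misses: 2.7 kcal/mol with nothing added, 0.1 kcal/mol with the median added (44.1 kcal/mol against 44.0 kcal/mol); the second is within the allowance. The 253 steps counted do not include this step.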